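Two molecules stand at the start. One is `c1ccc([CH:6]=[N+:1]=[N-:5])cc1`, a diazo compound whose carbon C6 carries a phenyl ring and one hydrogen. C6 is bonded to N1, and N1 is bonded to the terminal nitrogen N5. The other is `COC(OC)[C:4]#[CH:3]`, an alkyne with two unlike ends. C3 bears a hydrogen, and C4 bears a carbon that holds two methoxy groups and one hydrogen, a dimethyl acetal group.

Which atoms can join? The chain of C6, N1 and N5 can close onto the two alkyne carbons in two ways, and each way gives a ring of five atoms. On the substituted carbon at carbon path, `c1ccc([CH:6]=[N+:1]=[N-:5])cc1.COC(OC)[C:4]#[CH:3]>>COC(OC)[C:4]1=[CH:3][N:5]=[N:1][C@@H:6]1c1ccccc1`, C6-C4 forms and N5-C3 forms, and the phenyl-bearing C6 ends up bonded to the acetal-bearing C4. On the substituted carbon at nitrogen path, `c1ccc([CH:6]=[N+:1]=[N-:5])cc1.COC(OC)[C:4]#[CH:3]>>COC(OC)[C:4]1=[CH:3][C@H:6](c2ccccc2)[N:1]=[N:5]1`, C6-C3 forms and N5-C4 forms, and the acetal-bearing C4 ends up bonded to nitrogen. Each path makes one carbon-carbon bond and one carbon-nitrogen bond. The two differ in which alkyne carbon takes which end of the chain.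

What would one expect from the structures alone? The forecaster reasoned that the phenyl ring would make C6 the nucleophilic end of the chain and that N5 would donate poorly. It reasoned that the two oxygens would pull electrons from C4 and would put the larger lobe of the alkyne's empty orbital on C3. The forecaster expected that C6 would pair with C3 and that N5 would close onto C4. The forecaster argued that a C6-C4 bond would push the phenyl ring and the acetal group toward each other, while a C6-C3 bond would keep the phenyl ring next to a hydrogen. The forecaster expected that the substituted carbon at nitrogen path would have the lower barrier.

The level is ωB97M-V/def2-TZVP//B3LYP-D3(BJ)/def2-SVP in the gas phase, the energies are given in electronic energy and a barrier is counted from the separated molecules, unless something else is named. The blind forecast that the substituted carbon at nitrogen path would have the lower barrier does not hold: the barrier in electronic energy above the separated molecules at ωB97M-V/def2-TZVP//B3LYP-D3(BJ)/def2-SVP in the gas phase on the substituted carbon at nitrogen path, 14.3 kcal/mol, and that on the substituted carbon at carbon path, 14.3 kcal/mol, are about the same.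

What do the two saddle points look like? In each path the reacting atoms form a ring of five atoms at the transition state. One saddle point shows lengths of 2.26 Å for C6-C4 and 2.25 Å for N5-C3 at the transition state of the substituted carbon at carbon path. The other shows lengths of 2.22 Å for C6-C3 and 2.28 Å for N5-C4 at the transition state of the substituted carbon at nitrogen path.

How far have these bonds come at those distances? The bond orders are of Wiberg's kind, in the IAO basis, at B3LYP-D3(BJ)/def2-SVP. Measured that way, C6-C4 stands at 29% of its change in bond order at the transition state of the substituted carbon at carbon path, and N5-C3 stands at 25% of its change in bond order. On the other path, C6-C3 stands at 31% of its change in bond order at the transition state of the substituted carbon at nitrogen path, and N5-C4 stands at 24% of its change in bond order. Where do the saddle points stand along the reaction? The transition state is early in both paths.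

With both structures in hand, how far apart are the two barriers themselves? The barrier in electronic energy above the separated molecules at ωB97M-V/def2-TZVP//B3LYP-D3(BJ)/def2-SVP in the gas phase of the substituted carbon at carbon path and that of the substituted carbon at nitrogen path lie 0.0 kcal/mol apart, which counts as about the same. The substituted carbon at carbon path and the substituted carbon at nitrogen path lie too close to name a winner.

What lies beyond the saddle points? Each path ends in its own ring of five atoms. For these two rings, the reaction energy in electronic energy between the separate, relaxed molecules of the two sides at ωB97M-V/def2-TZVP//B3LYP-D3(BJ)/def2-SVP in the gas phase on the substituted carbon at nitrogen path, -54.6 kcal/mol, is higher than that on the substituted carbon at carbon path, -56.9 kcal/mol.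

The same two barriers can also be read at the level that gave the geometries. The barrier in electronic energy above the separated molecules at B3LYP-D3(BJ)/def2-SVP in the gas phase on the substituted carbon at nitrogen path, 11.0 kcal/mol, and that on the substituted carbon at carbon path, 10.2 kcal/mol, are about the same.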